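A: The structures: `c12ccccc1c(cs2)[C@H](O)CC[N:3]([C@H]1CN(c2ccc([N+](=O)[O-])cc2)CC1)CCC[CH2:2][Br:9]>>c1([C@@H](CC[N+:3]2([C@@H]3CCN(C3)c3ccc(cc3)[N+](=O)[O-])[CH2:2]CCC2)O)c2c(cccc2)sc1.[Br-:9]`. The forecaster reasoned that N3 would attack C2 from the back and expel bromide.

B: What kind of step is this?

A: The step is a ring closure in which an amine expels bromide from its own chain.

B: Read the drawing for me.

A: In the reactant N3 is joined to three carbons, and C2 carries Br9 at the tip of a four-carbon chain on N3. N3-C2 forms and C2-Br9 breaks. The product has a new five-membered ring, a cationic nitrogen and a bromide anion.

B: What would that do to the barrier?

A: The forecaster reasoned that a neutral molecule would separate into a cation and an anion. It argued that only the attraction of the developing ion pair and nearby polar groups would ease this.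

B: Would anything help?

A: The tether should hold the nucleophile close to C2. The hydroxyl group should reach back toward the departing bromide. That contact should offset a good part of the cost of charge separation.

B: And what would count against?

A: The short tether should prevent a linear approach and bend the N3-C2-Br9 angle at some cost. The substituents on N3 should raise the barrier slightly. The forecaster concluded that these costs would partly offset the gains.

B: What would the transition state look like?

A: The forecaster pictured a late, charge-separated transition state. C2-Br9 should be stretched beyond its normal length. N3-C2 should be fairly advanced and should remain longer than the final bond.

B: Over to the calculation, then.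

A: Energies and coordinates rest on OrbMol v2 (a neural network potential). The measure is gas-phase free energy (Grimme's treatment of low modes, 298 K, 1 atm), from the minimum at the start of the path, unless noted.

B: How high is the climb?

A: The calculation arrives at a barrier of 26.0 kcal/mol. The blind guess of 24.0 kcal/mol for the barrier turned out 2.0 kcal/mol too low. The path started from one initial conformer.

B: And the products against the reactant?

A: The step has a reaction energy that comes to 4.4 kcal/mol between the path's two minima, with the products still together as an ion pair.

B: How far have the two bonds changed at the transition state?

A: The bond orders are Wiberg's, computed with GFN2-xTB. The transition state carries an N3-C2 bond order of 0.34 in the transition structure, beside a C2-Br9 bond order of 0.53.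

B: Now the lengths, with C2-Br9.

A: The reactant has a C2-Br9 length of 1.95 Å in the path's first minimum. The computed saddle point shows a C2-Br9 length of 2.53 Å at the transition state. The guess of 2.55 Å for C2-Br9 turned out 0.02 Å too long.

B: And N3-C2?

A: The product shows N3-C2 of length 1.54 Å at the product end of the path. The saddle point shows an N3-C2 distance of 2.02 Å at the saddle point. The forecast of 2.02 Å for N3-C2 proved right to the printed digit. The potential was built to copy ωB97M-V with def2-TZVPD. The reaction energy is uphill only because nothing solvates the ions in the gas phase: in a polar solvent such a ring closure runs downhill, to the ammonium salt.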